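The bonds to be made and broken stand in this step: `O=C(C[N+:5]([B-:8](F)(F)[CH2:1][CH:7]=[CH2:6])=[CH2:9])C(F)(F)F>>O=C(C[N:5]([B:8](F)F)[CH2:9][CH2:6][CH:7]=[CH2:1])C(F)(F)F`. C6-C9 forms, and C1-B8 breaks. C7-C1 rises to a double bond, C6-C7 drops to a single bond, and N5-C9 drops to a single bond. As drawn, N5 carries the formal positive charge and B8 the formal negative one, and on the right-hand side both charges are gone. B8 holds two fluorines and the three-carbon chain C1, C7, C6. C9 is the methylene end on N5, which also carries the side chain with the ketone and the trifluoromethyl group. Walking from C6 through C7, C1, B8 and N5 to C9 gives a ring of six atoms, and in the calculated transition state these atoms lie roughly as in the boat form of cyclohexane.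

The step drawn here, read from left to right, is a transfer of the allyl group from boron to the imine carbon within the adduct of an allylborane with an imine, over a ring of six, giving an aminoborane.

How high is the barrier of this step, and which number deserves that name? What happens to it as one kind of energy gives way to the next? From which point on the path is it counted?

For this step, energies are given in electronic energy at ωB97M-V/def2-TZVP//B3LYP-D3(BJ)/def2-SVP in the gas phase and a barrier is counted from the reactant at its lowest located minimum, unless something else is named. The climb to the saddle point comes out as a 12.1 kcal/mol barrier at ωB97M-V/def2-TZVP//B3LYP-D3(BJ)/def2-SVP in the gas phase, in electronic energy, above the reactant at its lowest located minimum.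

Zero-point energy is the next term. With it included, the calculation arrives at a 12.3 kcal/mol barrier at ωB97M-V/def2-TZVP//B3LYP-D3(BJ)/def2-SVP in the gas phase, in electronic energy with zero-point energy, above the reactant at its lowest located minimum. Enthalpy comes next, and the step has an 11.6 kcal/mol barrier at ωB97M-V/def2-TZVP//B3LYP-D3(BJ)/def2-SVP in the gas phase, in enthalpy, above the reactant at its lowest located minimum. Free energy in its harmonic form brings the step to a 13.7 kcal/mol barrier at ωB97M-V/def2-TZVP//B3LYP-D3(BJ)/def2-SVP in the gas phase, in free energy (harmonic, 1 atm), above the reactant at its lowest located minimum.

The treatment of low modes after Grimme gives each vibration an entropy between that of a harmonic oscillator and that of a free rotor, closer to the rotor the softer the vibration, and leaves zero-point energy and enthalpy harmonic. With that treatment the step has a 13.3 kcal/mol barrier at ωB97M-V/def2-TZVP//B3LYP-D3(BJ)/def2-SVP in the gas phase, in free energy (low modes after Grimme, 1 atm), above the reactant at its lowest located minimum.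

The standard state is the last term to vary. The harmonic treatment at the molar standard state yields a 13.7 kcal/mol barrier at ωB97M-V/def2-TZVP//B3LYP-D3(BJ)/def2-SVP in the gas phase, in free energy (harmonic, 1 M), above the reactant at its lowest located minimum. Low modes after Grimme at the molar standard state yield a 13.3 kcal/mol barrier at ωB97M-V/def2-TZVP//B3LYP-D3(BJ)/def2-SVP in the gas phase, in free energy (low modes after Grimme, 1 M), above the reactant at its lowest located minimum.

Every barrier so far starts from the reactant at its lowest located minimum. The minimum at the reactant end of the path is a starting point of its own, and from it the calculation has an 11.7 kcal/mol barrier at ωB97M-V/def2-TZVP//B3LYP-D3(BJ)/def2-SVP in the gas phase, in electronic energy, above the minimum at the reactant end of the path.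

Where does the step lead? It ends at the aminoborane `C=CCCN(CC(=O)C(F)(F)F)B(F)F`. The step has a -29.5 kcal/mol reaction energy at B3LYP-D3(BJ)/def2-SVP in the gas phase, in electronic energy, between the minima at the two ends of the path. The step shows a -30.5 kcal/mol reaction energy at ωB97M-V/def2-TZVP//B3LYP-D3(BJ)/def2-SVP in the gas phase, in electronic energy, between the minima at the two ends of the path.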